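How does the alkyne take up the borane in `COCC[C:5]#[CH:9].C[BH:7]C>>COCC/[CH:5]=[CH:9]/[B:7](C)C`, in what order do the bonds change, and how high is the barrier?

C9 is the terminal carbon of the triple bond and carries one hydrogen. C5 is the internal carbon and carries the chain of two methylene groups that leads to the ether oxygen and its methyl group. B7 has three neighbours as drawn: two methyl carbons and H7. Two bonds form, C9-B7 and C5-H7, and one breaks, B7-H7. In the drawn product, B7 stands on C9, the former H7 stands on C5, and the two carbons are joined by a double bond.

As drawn, from left to right, this step is a hydroboration of an alkyne by a free monomeric borane, boron and hydrogen adding to one side over four centres.

The forecaster pictured the empty p orbital of boron engaging the pi system of the alkyne as the initiating event. The hydride would then be delivered to C5 as C9-B7 tightened. The forecaster concluded that C9-B7 should change ahead of C5-H7. One concerted passage through a single transition state was expected, with no intermediate on the way. The forecaster reasoned that a strongly exothermic, fast addition should have an early transition state. It also thought the barrier above the complex should be low, since the rearrangement within the complex should be facile.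

For the energies, what follows is electronic energy at B3LYP-D3(BJ)/def2-SVP in the gas phase wherever nothing else is named, with each barrier counted from the complex of the two partners. Likewise, bond orders are Wiberg bond orders in the IAO basis.

Where does the transition state lie? The transition state comes at 35% of the stretch of the path in which the bonds change. The atoms to look at there are C9, B7, C5 and H7. 35% into the stretch of the path in which the bonds change, the electronic energy at B3LYP-D3(BJ)/def2-SVP in the gas phase stands at 5.2 kcal/mol above the complex of the two partners; C9-B7 is 1.75 Å long (bond order 0.58), C5-H7 is 1.85 Å long (0.13), B7-H7 is 1.25 Å long (0.76). The blind forecast that the transition state would be early holds: the three forming and breaking bonds have made 29% of their change in bond order at the transition state, on average: by that measure (under 40% early, over 60% late) it is early; where it lies on the way, in per cent of the stretch, is another measure.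

For the height of this point, the calculation gives a barrier of 6.0 kcal/mol in electronic energy above the complex of the two partners at ωB97M-V/def2-TZVP//B3LYP-D3(BJ)/def2-SVP in the gas phase. The path itself has a barrier of 5.2 kcal/mol in electronic energy above the complex of the two partners at B3LYP-D3(BJ)/def2-SVP in the gas phase. The blind forecast of 10.0 kcal/mol for the barrier in electronic energy above the complex of the two partners at B3LYP-D3(BJ)/def2-SVP in the gas phase lies 4.8 kcal/mol over the calculated value.

Do the bonds change together or one after the other? The blind forecast that C9-B7 would change before C5-H7 along the path holds: along the path C9-B7 changes before C5-H7. The calculation places each bond on the stretch: C9-B7 is half changed at 34% of the stretch of the path in which the bonds change, and C5-H7 is half changed at 50% of that stretch. For the bond that breaks, B7-H7 is half changed at 47% of that stretch. As to the shape of the path, the blind forecast that the path would run in one stage holds: along the path the bonds change in one stage.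

The same three bonds, C9-B7, C5-H7 and B7-H7, come up once more at the far side of the barrier. 98% into the stretch of the path in which the bonds change, the electronic energy at B3LYP-D3(BJ)/def2-SVP in the gas phase stands at 29.1 kcal/mol below the complex of the two partners; C9-B7 is 1.57 Å long (bond order 0.99), C5-H7 is 1.11 Å long (0.89), B7-H7 is 2.09 Å long (0.04). At 98% of that stretch the path is not yet at its end: the energy there lies 19.2 kcal/mol above the minimum at the product end of the path. The step has a reaction energy in electronic energy between the minima at the two ends of the path at B3LYP-D3(BJ)/def2-SVP in the gas phase that comes to -48.3 kcal/mol.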